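Start with what the drawing shows. In `CS/[CH:8]=[CH:4]/[CH:1]=[CH2:6]` a methylthio group sits on C8, one end of the four-carbon chain C8, C4, C1, C6; the other end, C6, is a plain methylene carbon. In `O=C[CH:7]=[CH2:3]` the aldehyde group sits on C7, and C3 is the unsubstituted methylene end. The product `CS[C@@H:8]1[CH:4]=[CH:1][CH2:6][CH2:3][C@@H:7]1C=O` has the sulfur-bearing C8 joined to the aldehyde-bearing C7. Two bonds form: C6-C3 is a new bond, and C8-C7 is a new bond. C6-C1, C4-C8 and C3-C7 each drop to a single bond, while C1-C4 rises to a double bond. At the saddle point the reacting atoms form a ring of six atoms, endo, with the four-carbon chain s-cis.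

How high is the barrier? A sceptic asks at once what such a number refers to. Here energies are given in electronic energy at B3LYP-D3(BJ)/def2-SVP in the gas phase, unless something else is named, and a barrier is counted from the separated molecules. The saddle point and the minima on both sides were optimised at that level, and every other level named below is a single point on those structures. At the geometry's own level the calculation finds a barrier in electronic energy above the separated molecules at B3LYP-D3(BJ)/def2-SVP in the gas phase that comes to 5.3 kcal/mol. The two sides of the step are separated by a -43.3 kcal/mol reaction energy in electronic energy between the separate, relaxed molecules of the two sides at B3LYP-D3(BJ)/def2-SVP in the gas phase.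

How far can one such figure be trusted to stay put under another name? Keep the functional's name and its correction and exchange the basis set: that yields a barrier in electronic energy above the separated molecules at B3LYP-D3(BJ)/6-31G(d)//B3LYP-D3(BJ)/def2-SVP in the gas phase that comes to 5.5 kcal/mol. As for the shift, set against B3LYP-D3(BJ)/def2-SVP, B3LYP-D3(BJ)/6-31G(d)//B3LYP-D3(BJ)/def2-SVP moves the barrier, counted from the separated molecules, by 0.2 kcal/mol, which counts as about the same, both in electronic energy in the gas phase. Next comes the same name without the correction, with a barrier in electronic energy above the separated molecules at B3LYP/6-31G(d)//B3LYP-D3(BJ)/def2-SVP in the gas phase that comes to 16.3 kcal/mol. Set against B3LYP-D3(BJ)/def2-SVP, B3LYP/6-31G(d)//B3LYP-D3(BJ)/def2-SVP raises the barrier, counted from the separated molecules, by 11.1 kcal/mol, both in electronic energy in the gas phase. What does the triple-zeta single point say? It returns a barrier in electronic energy above the separated molecules at B3LYP-D3(BJ)/def2-TZVP//B3LYP-D3(BJ)/def2-SVP in the gas phase that comes to 9.5 kcal/mol, and for the step as a whole a -34.2 kcal/mol reaction energy in electronic energy between the separate, relaxed molecules of the two sides at B3LYP-D3(BJ)/def2-TZVP//B3LYP-D3(BJ)/def2-SVP in the gas phase. Set against B3LYP-D3(BJ)/def2-SVP, B3LYP-D3(BJ)/def2-TZVP//B3LYP-D3(BJ)/def2-SVP raises the barrier, counted from the separated molecules, by 4.2 kcal/mol, both in electronic energy in the gas phase. Two other names remain. For the first of them, set against B3LYP-D3(BJ)/def2-SVP, M06-2X/6-31G(d)//B3LYP-D3(BJ)/def2-SVP raises the barrier, counted from the separated molecules, by 3.3 kcal/mol, both in electronic energy in the gas phase. For the second, set against B3LYP-D3(BJ)/def2-SVP, PBE0-D3(BJ)/def2-TZVP//B3LYP-D3(BJ)/def2-SVP raises the barrier, counted from the separated molecules, by 1.5 kcal/mol, both in electronic energy in the gas phase. Outside that comparison, ωB97M-V/def2-TZVP, which benchmarks usually find more accurate, gives this step a barrier of 13.3 kcal/mol and a reaction energy of -43.6 kcal/mol on the same geometries.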